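Two molecules stand on the left of `C1CCC[C@@]2(C=C)[C@@H]1[C:7](C(OC2)=O)=[CH2:5].C1CCC[CH:9]C1>>C1C[CH:9]([CH2:5][C:7]2[C@H]3[C@@](CCCC3)(C=C)COC2=O)CCC1`. The substrate is built from two fused six-membered rings, one all carbon and one holding an ester group. Its reacting alkene lies next to that ester: C7 is bonded to the carbonyl carbon, to a ring carbon bearing one hydrogen, and by a double bond to C5. C5 carries two hydrogens and has C7 as its only carbon neighbour. The substrate also carries a vinyl group on the quaternary ring carbon, and the drawing leaves that group unchanged. In the cyclohexyl radical, C9 is the radical carbon, with one hydrogen and two ring carbons around it.

What happens here is an attack of a carbon radical at the methylene end of an alkene that bears a carbonyl group.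

Which bonds change? C5-C9 forms, and C7-C5 drops to a single bond. In the product as drawn, the radical carbon is C7, beside the carbonyl carbon of the ester.

How far apart are the two carbons at the saddle point, and how stretched is the double bond there? The computed structure has C5-C9 of length 2.36 Å at the saddle point, together with C7-C5 measuring 1.35 Å in the transition structure. The same two bonds appear elsewhere as C7-C5 measuring 1.33 Å at the reactant end, C7-C5 measuring 1.49 Å in the path's last minimum and C5-C9 measuring 1.55 Å at the end of the path.

What is the barrier, and where does the step finish? For the energies, barriers start from the complex of the two partners, in gas-phase free energy (low modes after Grimme, 1 atm and 298 K). Both energies and geometries rest on OrbMol v2, a neural network potential. The addition of the cyclohexyl radical has a 5.0 kcal/mol barrier. The step comes with a reaction energy that comes to -26.9 kcal/mol from one end of the path to the other. One arrangement and conformer of the partners was followed, and a lower one is not ruled out. The potential was built to copy ωB97M-V with def2-TZVPD.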